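Let me read the drawing before anything else: `C/[N+:4]([CH2-:3])=[CH:2]/C.C[Se][CH:7]=[CH2:8]>>C[Se][C@@H:7]1[CH2:3][N:4](C)[C@@H:2](C)[CH2:8]1`. The dipole `[CH2-:3]/[N+:4](C)=[CH:2]\C` has N4 in the middle with a methyl group on it. C3 is a bare methylene end. C2 carries a methyl group. The alkene `[CH2:8]=[CH:7][Se]C` has the methylseleno group on C7, and C8 is a bare methylene end. The partner in the other member is `[CH2:8]=[CH:7]C`, with a methyl group on C7 and the same dipole. I commit to this much: C2-C8 and C3-C7 form, C2-N4 and C8-C7 drop to single bonds, and a ring of five atoms closes. So the one change sits on C7, an atom that gains a bond.

From these structures one would expect the filled orbital of the dipole to act on the empty orbital of the alkene. The forecaster reasoned that the methyl group would raise that empty orbital a little. The forecaster reasoned that the polarizable selenium would lower it. It judged that the two alkenes would distort alike. The forecaster expected the methylseleno member to have the lower barrier, and it guessed a size for the gap.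

I need energies now: the level is ωB97M-V/def2-TZVP//B3LYP-D3(BJ)/def2-SVP in the gas phase, the energies are given in electronic energy and a barrier is counted from the separated molecules, unless something else is named. On the direction, the blind forecast that the methylseleno member would have the lower barrier holds: the barrier in electronic energy above the separated molecules at ωB97M-V/def2-TZVP//B3LYP-D3(BJ)/def2-SVP in the gas phase for the methyl member, 3.4 kcal/mol, is higher than that for the methylseleno member, -1.4 kcal/mol. The blind forecast of 3.0 kcal/mol for the gap by which the methylseleno member would lie below the other, both barriers taken in electronic energy above the separated molecules at ωB97M-V/def2-TZVP//B3LYP-D3(BJ)/def2-SVP in the gas phase, came out 1.8 kcal/mol too small, which counts as a hit. Set member against member, the barrier in electronic energy above the separated molecules at ωB97M-V/def2-TZVP//B3LYP-D3(BJ)/def2-SVP in the gas phase of the methylseleno member lies 4.8 kcal/mol below that of the methyl member.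

Now I go into each transition state. The bond orders are of Wiberg's kind, in the IAO basis and the charges are IAO charges, at B3LYP-D3(BJ)/def2-SVP. The group sits on C7. The bond I ask about next is C3-C7. How far has it come? The share of its change in bond order that C3-C7 has made at the transition state of the methylseleno member, 19%, is smaller than that at the transition state of the methyl member, 26%. Now the other new bond and the two ends of the dipole. The two members are about the same in the share of its change in bond order that C2-C8 has made, the charge on C2 and the charge on C3, all at the transition state. The alkene carbons remain, C7 with the group and C8 without it. The charge on C7 at the transition state of the methylseleno member, -0.31 e, is more negative than that at the transition state of the methyl member, -0.15 e. The charge on C8 at the transition state of the methylseleno member, -0.30 e, is more positive than that at the transition state of the methyl member, -0.33 e.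

How evenly do the two new bonds grow in each member? At the transition state of the methyl member, C3-C7 and C2-C8 are about equally far along, and C2-C8 and C3-C7 are about equally far along at the transition state of the methylseleno member. And where on the path does the saddle point sit? The transition state is early in both members. Where does the step end? The reaction energy in electronic energy between the separate, relaxed molecules of the two sides at ωB97M-V/def2-TZVP//B3LYP-D3(BJ)/def2-SVP in the gas phase for the methyl member, -71.1 kcal/mol, and that for the methylseleno member, -70.9 kcal/mol, are about the same. One more pair of barriers stands beside these: the barrier in electronic energy above the separated molecules at B3LYP-D3(BJ)/def2-SVP in the gas phase for the methyl member, 0.2 kcal/mol, is higher than that for the methylseleno member, -4.6 kcal/mol.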